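Which bonds change when this nitrile oxide meets this imine, and how high is the barrier of the step?

Start with what sits on and next to the reacting atoms in the reaction as drawn: `Cl[C:5]#[N+:9][O-:1].C[C:3](C)=[N:7]C(F)(F)F>>C[C:3]1(C)[O:1][N:9]=[C:5](Cl)[N:7]1C(F)(F)F`. As drawn, from left to right, this step is a 1,3-dipolar cycloaddition of a nitrile oxide to an imine.

In the nitrile oxide `Cl[C:5]#[N+:9][O-:1]`, a chlorine atom sits on C5. C5 is joined to N9 by a triple bond, and N9 is joined to O1 by a single bond. The drawing puts a formal positive charge on N9 and a formal negative charge on O1. This molecule has no hydrogen atom, and C5, N9 and O1 are its three reacting atoms.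

In the imine `C[C:3](C)=[N:7]C(F)(F)F`, C3 carries two methyl groups and is joined to N7 by a double bond. N7 carries a trifluoromethyl group, whose carbon bears three fluorine atoms. C3 and N7 are the two reacting atoms of this molecule. The methyl groups, the chlorine atom and the trifluoromethyl group stay on their atoms across the arrow.

Now read across the arrow. Two bonds form, and each joins one molecule to the other. C5-N7 is a new bond between the carbon end of the nitrile oxide and the nitrogen of the imine. O1-C3 is a new bond between the oxygen end of the nitrile oxide and the carbon of the imine. C5-N9 drops to a double bond. N7-C3 drops to a single bond. At the saddle point, O1, C3, N7, C5 and N9 form a ring of five atoms.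

The product `C[C:3]1(C)[O:1][N:9]=[C:5](Cl)[N:7]1C(F)(F)F` holds a new ring of five atoms and no formal charges. C3 now bears oxygen and nitrogen beside its two methyl groups, C5 bears chlorine and two nitrogen atoms, and N7 bears three carbon atoms.

Both barriers count from the separated molecules, at B3LYP-D3(BJ)/def2-SVP in the gas phase, with geometries and harmonic frequencies of that level; in this class two molecules meet at the saddle point. Zero-point energy is what a molecule's vibrations keep at absolute zero; a barrier takes in its change from starting point to saddle point. A correction of +0.9 kcal/mol leads from 3.3 kcal/mol in electronic energy to 4.2 kcal/mol with zero-point energy. 57 reactions of the class are counted: their median correction is +0.8 kcal/mol, and four of five run from +0.5 kcal/mol to +1.4 kcal/mol. Adding 0.8 kcal/mol to the electronic barrier of each of these reactions gave the one with zero-point energy to within 0.6 kcal/mol in at least four cases in five: the margin to keep. Here: 4.1 kcal/mol by the sum, 4.2 kcal/mol by the calculation: 0.1 kcal/mol apart, inside the margin.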